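`C[SiH:8](C)[CH2:9][CH:3]=[O:5]>>C[SiH:8](C)[O:5][CH:3]=[CH2:9]`

`C[SiH:8](C)[CH2:9][C:3](c1ccoc1)=[O:5]>>C[SiH:8](C)[O:5][C:3](c1ccoc1)=[CH2:9]`

Each of the two reactions drawn here, read from left to right, is a 1,3-shift of a silyl group from carbon to oxygen.

One group separates the two drawings: C3 carries a hydrogen atom in the hydrogen member and a 3-furyl group in the 3-furyl member. That group is a furan ring of five atoms, four carbons and one oxygen, attached through a ring carbon that is not a neighbour of the ring oxygen. The starting material of the hydrogen member is an aldehyde, and that of the 3-furyl member is a ketone. Both have the same chain: C3 is double-bonded to O5 and single-bonded to the methylene carbon C9, and C9 is bonded to Si8. Si8 bears two methyl groups and one hydrogen. In both reactions the Si8-C9 bond breaks and the Si8-O5 bond forms. C3-O5 drops to a single bond, and C9-C3 rises to a double bond. The changed group sits on C3, the middle atom of the chain, next to O5 and C9, the two atoms that exchange their bond to Si8. The products are silyl enol ethers: C9 is now a terminal methylene, O5 links C3 to Si8, and C3 keeps its hydrogen atom or its 3-furyl group.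

Both members' barriers are counted from the reactant at its lowest located minimum; the level B3LYP-D3(BJ)/def2-SVP and the gas phase apply to every barrier here; the geometries come from B3LYP-D3(BJ)/def2-SVP for both kinds of energy, the harmonic frequencies from the same level; a gap is called only where it is larger than 1.0 kcal/mol; a zero-point-corrected energy holds the electronic energy and the zero-point energy of the harmonic vibrations.

In electronic energy one finds a barrier of 35.0 kcal/mol for the hydrogen member and of 32.1 kcal/mol for the 3-furyl member; between the two lies a gap of 2.9 kcal/mol, the 3-furyl member being the lower.

The hydrogen member's barrier stands at 34.3 kcal/mol and the 3-furyl member's at 31.0 kcal/mol in the zero-point-corrected energy, a gap of 3.3 kcal/mol with the 3-furyl member as the lower.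

With the change of the kind of energy the hydrogen member's barrier moves by -0.7 kcal/mol and the 3-furyl member's by -1.1 kcal/mol: the gap (the 3-furyl member's barrier less the hydrogen member's) goes from -2.9 kcal/mol to -3.3 kcal/mol and so moves by 0.4 kcal/mol.

Over 196 counted pairs, made of 185 reactions of this class, the median size of a barrier's move is 0.9 kcal/mol, that of a gap's move 0.2 kcal/mol; 0.3 kcal/mol or less is the move of eight gaps in ten; where the gap is called in electronic energy, in 127 pairs, the order holds in the zero-point-corrected energy in 122, turns in none and is too close to call in 5; this pair is one of those counted.

As for a further pair of this class, what the gap is in electronic energy serves as the estimate in the zero-point-corrected energy, and eight of ten stay within 0.3 kcal/mol of that; a barrier by itself moves by 0.9 kcal/mol in the median, at least twice as far as a gap (0.2 kcal/mol); these numbers leave aside how near the harmonic treatment comes to the truth.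

This pair's own move of the gap, 0.4 kcal/mol, lies beyond the 0.3 kcal/mol that covers eight cases of ten; the order of the two holds, with the 3-furyl member the lower in electronic energy as in the zero-point-corrected energy.

How often such an estimate holds was counted on some computed cases of the class; for further cases it may hold less often.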